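The bonds that change can be read from `O=[N+]([O-])c1cccc([C@@H:1]2[CH:4]=[CH:9][CH2:6]2)c1>>O=[N+]([O-])c1cccc(/[CH:1]=[CH:4]/[CH:9]=[CH2:6])c1`: C1-C6 breaks, C1-C4 rises to a double bond, C9-C6 rises to a double bond, and C4-C9 drops to a single bond. Every pair on this list is already joined in the reactant, so the step makes no new connection between atoms and severs exactly one. The reactant is an aryl-substituted cyclobutene: four carbons form a ring, and that ring holds one double bond. C1 is the ring carbon that carries the aryl group and one hydrogen, and it is a stereocentre as drawn. C4 and C9 are the two alkene carbons, and C6 is the methylene carbon of the ring, bonded to both C9 and C1. The aryl group carries a nitro group in the meta position relative to C1. No bond of the aryl ring or of the nitro group changes in this step, and both pass from reactant to product as spectators. When C1-C6 breaks, the ring opens, and the four carbons form an open chain in the sequence C1, C4, C9, C6. In curved-arrow terms, the electron pair of C1-C6 moves into the region between C1 and C4, while the second pair of the double bond between C4 and C9 moves into the region between C9 and C6. No hydrogen moves: C6 ends as a terminal methylene carbon with its two hydrogens, and C1, C4 and C9 keep one hydrogen each. The product is a conjugated diene attached to the aryl ring, and the double bond at C1 is drawn trans, with the aryl group and the vinyl end on opposite sides. C1 is no longer a stereocentre in this structure. The open question is the height of the saddle point between these two structures. Energies are electronic, at B3LYP-D3(BJ)/def2-SVP; the barrier is counted from the minimum at the reactant end of the path; each number in a solvent rests on single points at the gas-phase geometries and is set against the gas phase; 0.5 kcal/mol or less counts as about the same. For this ring opening the calculation gives a barrier of 27.9 kcal/mol in the gas phase. In acetonitrile the conductor-like model lowers the barrier by 0.1 kcal/mol and SMD raises it by 0.4 kcal/mol: both count as about the same as in the gas phase. In toluene the conductor-like model leaves the barrier unchanged to the tenth of a kcal/mol and SMD raises it by 0.6 kcal/mol: the first counts as about the same as in the gas phase. Between the two solvents in the conductor-like model the barrier differs by 0.1 kcal/mol, which counts as about the same. The charges are IAO charges. The labelled atoms are the four carbons of the cyclobutene ring as drawn, namely C1 with the aryl group, the alkene carbons C4 and C9, and the methylene carbon C6; C1-C6 breaks, C1-C4 and C9-C6 rise to double bonds, and C4-C9 drops to a single bond. Signs aside, the labelled atoms bear about as much charge at the transition state as at the reactant end of the path. In every 100 steps computed alike whose labelled atoms bear about as much charge, signs aside, at the transition state, acetonitrile in the conductor-like model lowers the barrier in 51, raises it in 16 and leaves it about the same in 33: this step belongs to the 33 with about the same barrier; in SMD acetonitrile leaves this step's barrier about the same.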